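Question: what does "the barrier" mean for this step, and how high is it for each kind of energy?

In `CN(C)/[CH:4]=[CH:7]/[CH:8]=[CH2:2].FC(F)[CH:6]=[O:1]>>CN(C)[C@H:4]1[CH:7]=[CH:8][CH2:2][C@H:6](C(F)F)[O:1]1` the dimethylamino group sits on C4, one end of the diene, and the other end, C2, is a bare methylene end. C7 and C8 are the inner carbons of the diene. The difluoromethyl group sits on C6, the carbonyl carbon, which is doubly bonded to O1.

The step drawn here, read from left to right, is a hetero-Diels-Alder reaction of a diene with a heterodienophile.

The new bonds C2-C6 and C4-O1 close a six-membered ring. C6-O1 drops to a single bond, C7-C4 and C2-C8 drop to single bonds, and C8-C7 rises to a double bond. In the product C4 bears both the nitrogen and O1, while C6 bears O1 and the difluoromethyl group.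

The forecaster reasoned that the amino group on C4 would push electron density through the chain onto C2. It reasoned that the difluoromethyl group would make C6 a good electrophile. The forecaster concluded that this matched pairing should lower the barrier. The forecaster reasoned that swapping two pi bonds for two sigma bonds would release energy. It expected the amino group and the ring oxygen on C4 to stabilise the product further.

The setting, unless another is named: electronic energy, ωB97M-V/def2-TZVP//B3LYP-D3(BJ)/def2-SVP, the gas phase, with a barrier measured from the separated molecules.

The transition state has the exo shape, and its reacting atoms form a ring of six. The calculation places it at a barrier of 6.4 kcal/mol in electronic energy above the separated molecules at ωB97M-V/def2-TZVP//B3LYP-D3(BJ)/def2-SVP in the gas phase. On this number, the blind forecast of 11.0 kcal/mol for the barrier in electronic energy above the separated molecules at ωB97M-V/def2-TZVP//B3LYP-D3(BJ)/def2-SVP in the gas phase proved 4.6 kcal/mol too high.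

With zero-point energy included, the step shows a barrier of 8.7 kcal/mol in electronic energy with zero-point energy above the separated molecules at ωB97M-V/def2-TZVP//B3LYP-D3(BJ)/def2-SVP in the gas phase.

The enthalpy of activation is the heat content of the transition state minus that of the separated molecules, with zero-point and thermal motion counted in. Here the enthalpy comes to a barrier of 7.8 kcal/mol in enthalpy above the separated molecules at ωB97M-V/def2-TZVP//B3LYP-D3(BJ)/def2-SVP in the gas phase.

Free energy is the next kind, and the harmonic treatment yields a barrier of 22.0 kcal/mol in free energy (harmonic, 1 atm) above the separated molecules at ωB97M-V/def2-TZVP//B3LYP-D3(BJ)/def2-SVP in the gas phase. Treating the low modes after Grimme yields a barrier of 22.7 kcal/mol in free energy (low modes after Grimme, 1 atm) above the separated molecules at ωB97M-V/def2-TZVP//B3LYP-D3(BJ)/def2-SVP in the gas phase.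

The standard state remains as the final choice. The harmonic treatment then gives a barrier of 20.1 kcal/mol in free energy (harmonic, 1 M) above the separated molecules at ωB97M-V/def2-TZVP//B3LYP-D3(BJ)/def2-SVP in the gas phase. The treatment after Grimme gives a barrier of 20.8 kcal/mol in free energy (low modes after Grimme, 1 M) above the separated molecules at ωB97M-V/def2-TZVP//B3LYP-D3(BJ)/def2-SVP in the gas phase.

The step leads to the ring `CN(C)[C@H]1C=CC[C@H](C(F)F)O1`. The geometry level shows a -24.3 kcal/mol reaction energy in electronic energy between the minima at the two ends of the path at B3LYP-D3(BJ)/def2-SVP in the gas phase. The path ends with a -30.1 kcal/mol reaction energy in electronic energy between the minima at the two ends of the path at ωB97M-V/def2-TZVP//B3LYP-D3(BJ)/def2-SVP in the gas phase. The separated molecules give a -32.7 kcal/mol reaction energy in electronic energy between the separate, relaxed molecules of the two sides at ωB97M-V/def2-TZVP//B3LYP-D3(BJ)/def2-SVP in the gas phase. The blind forecast of -24.0 kcal/mol for the reaction energy in electronic energy between the separate, relaxed molecules of the two sides at ωB97M-V/def2-TZVP//B3LYP-D3(BJ)/def2-SVP in the gas phase proved 8.7 kcal/mol too high.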